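As drawn, an acetyl group sits on the anionic terminal nitrogen of the three-nitrogen reactant, a methyl group on its cationic central nitrogen and a cyclopropyl group on its other terminal nitrogen, while a methyl group sits on the inner alkene carbon of the second reactant: `CC(=O)[N-:6]/[N+:9](C)=[N:2]/C1CC1.C[CH:5]=[CH2:1]>>CC(=O)[N:6]1[N:9](C)[N:2](C2CC2)[CH2:1][C@@H:5]1C`. As drawn, from left to right, this step is a 1,3-dipolar cycloaddition of an azimine to an alkene.

The azimine `CC(=O)[N-:6]/[N+:9](C)=[N:2]/C1CC1` is an open chain of three nitrogen atoms. N6, at one end, carries the formal negative charge and is bonded to the carbonyl carbon of the acetyl group. N9, in the middle, carries the formal positive charge and the methyl group, and a double bond joins it to N2. N2, at the other end, bears the cyclopropyl group, a three-membered carbon ring attached through one of its ring carbons. The alkene `C[CH:5]=[CH2:1]` is propene. Its double bond, C1-C5, joins a methylene end, C1, to C5, which carries one hydrogen and the methyl group. Two bonds form in this step: N2-C1 joins the cyclopropyl-bearing nitrogen to the methylene end, and N6-C5 joins the acetyl-bearing nitrogen to the methyl-bearing alkene carbon. N2-N9 drops to a single bond, and C1-C5 drops to a single bond. The product `CC(=O)[N:6]1[C@@H:5](C)[CH2:1][N:2](C2CC2)[N:9]1C` is a neutral five-membered ring of three nitrogen atoms and two carbon atoms, in which C5 is a new stereocentre bearing N6, the methyl group and one hydrogen.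

On geometries from B3LYP-D3(BJ)/def2-SVP throughout: electronic energies in the gas phase, with barriers from the separated molecules. The path computed for this step runs through the endo saddle point. At M06-2X/def2-TZVP this step's barrier is 15.0 kcal/mol, at ωB97M-V/def2-TZVP 14.3 kcal/mol: a move by -0.7 kcal/mol. For that change the class's median is -0.6 kcal/mol over 162 steps computed alike; eight of ten lie between -1.4 kcal/mol and +0.2 kcal/mol; this step lies inside that span. In eight of ten or more of these steps the class's median, added to the barrier at M06-2X/def2-TZVP, gave the barrier at ωB97M-V/def2-TZVP to within 0.8 kcal/mol: on a next step of the class computed alike allow for that much. This step's own sum, 14.4 kcal/mol, misses its barrier at ωB97M-V/def2-TZVP by 0.1 kcal/mol: within the allowance; with nothing added the two barriers lie 0.7 kcal/mol apart; this step is one of the 162 steps counted.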